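`C/[N+:9]([O-:7])=[CH:4]/C1CC1.C[C:6]#[C:3]Br`

Student: How high is the barrier of this ring closure, and what number do I get if I ask another level of theory?

Tutor: Start with the bonds. C4-C3 forms and O7-C6 forms; these are the two new bonds. In `C/[N+:9]([O-:7])=[CH:4]/C1CC1` the carbon C4 carries the cyclopropyl group and is doubly bonded to N9, which bears a methyl group and the oxide oxygen O7. In `C[C:6]#[C:3]Br` the triple bond joins C3, which holds the bromine, to C6, which holds a methyl group. As drawn, C4-N9 drops to a single bond and C3-C6 drops to a double bond. The product is `C[N:9]1[O:7][C:6](C)=[C:3](Br)[C@H:4]1C1CC1`, a ring in which the bromine and the cyclopropyl group stand on neighbouring carbons. At the saddle point the reacting atoms C3, C4, N9, O7 and C6 form a ring of five atoms.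

What does it cost to reach that saddle point, and what does the closed ring give back? How does the answer depend on the level that is asked? A convention comes before any energy: the level is B3LYP-D3(BJ)/def2-SVP in the gas phase and the energies are given in electronic energy, unless something else is named; a barrier is counted from the separated molecules. The saddle point and the minima on both sides were optimised at that level, and every other level is a single point on those structures. For the geometry's own level the calculation finds a barrier of 7.4 kcal/mol in electronic energy above the separated molecules at B3LYP-D3(BJ)/def2-SVP in the gas phase. Across the step it has a reaction energy in electronic energy between the separate, relaxed molecules of the two sides at B3LYP-D3(BJ)/def2-SVP in the gas phase that comes to -54.8 kcal/mol.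

Now keep the basis set and take another functional. The result is a barrier of 6.9 kcal/mol in electronic energy above the separated molecules at PBE0-D3(BJ)/def2-SVP//B3LYP-D3(BJ)/def2-SVP in the gas phase. Against the starting value, going from B3LYP-D3(BJ)/def2-SVP to PBE0-D3(BJ)/def2-SVP//B3LYP-D3(BJ)/def2-SVP, in electronic energy in the gas phase, moves the barrier, counted from the separated molecules, by 0.5 kcal/mol, which counts as about the same.

Next comes a level that differs in both parts of its name, with a barrier of 9.3 kcal/mol in electronic energy above the separated molecules at M06-2X/6-31G(d)//B3LYP-D3(BJ)/def2-SVP in the gas phase. Here, going from B3LYP-D3(BJ)/def2-SVP to M06-2X/6-31G(d)//B3LYP-D3(BJ)/def2-SVP, in electronic energy in the gas phase, raises the barrier, counted from the separated molecules, by 2.0 kcal/mol.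

Then return to the original functional and change the basis set alone, which yields a barrier of 12.1 kcal/mol in electronic energy above the separated molecules at B3LYP-D3(BJ)/def2-TZVP//B3LYP-D3(BJ)/def2-SVP in the gas phase. In this case, going from B3LYP-D3(BJ)/def2-SVP to B3LYP-D3(BJ)/def2-TZVP//B3LYP-D3(BJ)/def2-SVP, in electronic energy in the gas phase, raises the barrier, counted from the separated molecules, by 4.8 kcal/mol.

Two further levels share that basis set. For one of them, going from B3LYP-D3(BJ)/def2-SVP to ωB97M-V/def2-TZVP//B3LYP-D3(BJ)/def2-SVP, in electronic energy in the gas phase, raises the barrier, counted from the separated molecules, by 4.8 kcal/mol. For the other, going from B3LYP-D3(BJ)/def2-SVP to ωB97X-D/def2-TZVP//B3LYP-D3(BJ)/def2-SVP, in electronic energy in the gas phase, raises the barrier, counted from the separated molecules, by 7.9 kcal/mol.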